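What stands on the reacting atoms? In `c1ccc(C[C@@H:3]2[CH:6]=[N:1][CH2:5]2)cc1` the ring is four-membered and holds one nitrogen. That nitrogen is N1, joined to C6 by the ring's double bond and to C5 by a single bond. C5 is a methylene carbon, and it links N1 to C3. C3 carries the benzyl group and one hydrogen, while C6 carries one hydrogen and no other substituent. The phenyl ring stands one carbon away from C3 and is untouched by the step.

What does the step do to this ring? The reaction as drawn is `c1ccc(C[C@@H:3]2[CH:6]=[N:1][CH2:5]2)cc1>>c1ccc(C/[CH:3]=[CH:6]\[N:1]=[CH2:5])cc1`. The ring opens. One bond breaks, C3-C5, the bond between the benzyl-bearing carbon and the methylene carbon. No hydrogen changes its place, and the product is an isomer of the reactant.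

Where do the double bonds stand in the open chain? C3-C6 rises to a double bond, N1-C5 rises to a double bond, and C6-N1 drops to a single bond. Read from the benzyl end, the chain runs C3, C6, N1, C5, with a double bond at each end and the single bond C6-N1 in the middle. C5 is now a terminal methylene group.

What becomes of the stereocentre? C3 is a stereocentre in the reactant as drawn, and in the product it is a doubly bonded carbon with none. On the double bond between C3 and C6, the benzyl group and N1 stand on the same side as drawn.

How high is the saddle point between these two structures?

Energies are electronic, at B3LYP-D3(BJ)/def2-SVP; the barrier is counted from the minimum at the reactant end of the path; each number in a solvent rests on single points at the gas-phase geometries and is set against the gas phase; 0.5 kcal/mol or less counts as about the same.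

In the calculation, the ring opening has a barrier of 38.4 kcal/mol in the gas phase.

With the conductor-like model, acetonitrile raises the barrier by 0.5 kcal/mol; toluene raises it by 0.3 kcal/mol: both count as about the same as in the gas phase.

With SMD, acetonitrile raises the barrier by 1.3 kcal/mol; toluene raises it by 0.9 kcal/mol.

The two continuum models part most for acetonitrile: SMD gives a barrier 0.8 kcal/mol higher than the conductor-like model.

What of the four atoms in the ring of the reactant?

The charges are IAO charges. The labelled atoms are the ring nitrogen N1, the benzyl-bearing carbon C3, the methylene carbon C5 and the ring carbon C6; at them C3-C5 breaks, C3-C6 and N1-C5 each rise to a double bond, and C6-N1 drops to a single bond. Signs aside, the labelled atoms bear about as much charge at the transition state as at the reactant end of the path. In every 100 steps computed alike whose labelled atoms bear about as much charge, signs aside, at the transition state, acetonitrile in the conductor-like model lowers the barrier in 51, raises it in 16 and leaves it about the same in 33: this step belongs to the 33 with about the same barrier; in SMD acetonitrile raises this step's barrier.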